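The step as drawn is `C1CC1[N+:5](=[CH2:1])[O-:6].C[C:7](C(F)(F)F)=[CH2:3]>>C[C@@:7]1(C(F)(F)F)[O:6][N:5](C2CC2)[CH2:1][CH2:3]1`. On one side, N5 carries a cyclopropyl ring and stands between the methylene carbon C1 and the oxygen O6. N5 bears the formal positive charge and O6 the formal negative charge. On the other side, C7 carries a methyl and a trifluoromethyl group and is doubly bonded to the methylene carbon C3. C1 and C3 are both methylene ends that carry no other group.

The step drawn here, read from left to right, is a 1,3-dipolar cycloaddition of a nitrone to an alkene.

Partner A is `[CH2:1]=[N+:5]([O-:6])C1CC1`, which bears C1, N5 and O6, and partner B is `[CH2:3]=[C:7](C)C(F)(F)F`, which bears C3 and C7.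

Which bonds have to change? C1-C3 forms and O6-C7 forms, and these two new bonds close a ring of five atoms. C1-N5 drops to a single bond, and C3-C7 drops to a single bond. In the product, C7 bears O6, C3, the methyl and the trifluoromethyl group.

What should the structures lead one to expect? The forecaster reasoned that C1-C3 would be further along at the transition state, since it joins two soft centres. It expected O6-C7 to remain long there, with C7 carrying both of its groups. The forecaster thought the two substituents on C7 would deactivate the alkene, while the trifluoromethyl group should activate it only mildly.

How long are the two forming bonds at the saddle point? The optimised structure has 2.08 Å for C1-C3 and 2.18 Å for O6-C7 at the transition state. The forecast of 2.15 Å for C1-C3 is 0.07 Å longer than the calculated value and counts as a hit. On the oxygen side, the forecast of 2.40 Å for O6-C7 is 0.22 Å longer than the calculated value.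

How far has each bond come? By bond order is meant the Wiberg bond order in the IAO basis, by charge the IAO charge, at B3LYP-D3(BJ)/def2-SVP. In the calculation, the bond order of C1-C3 at the transition state, 0.46, is larger than that of O6-C7, 0.30. C1-C3 has covered 46% of the way to its product bond order at the transition state, and O6-C7 has covered 31% of the way to its product bond order. The blind forecast that C1-C3 would be further along than O6-C7 at the transition state has the numbers leaning in its favour: they put C1-C3 ahead, though not by enough on every measure for a firm call.

Where between reactant and product does the saddle point lie? On average the two forming bonds stand at 39% of their change in bond order at the transition state, and the saddle point is early.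

Which partner gives up electrons on the way there? Partner A has given up 0.04 e of charge at the transition state, and partner B has taken up 0.04 e of charge at the transition state. The orbitals point the same way: the gap from the HOMO of partner A to the LUMO of partner B at B3LYP-D3(BJ)/def2-SVP, 5.6 eV, is smaller than the gap from the HOMO of partner B to the LUMO of partner A at B3LYP-D3(BJ)/def2-SVP, 7.1 eV.

What does it cost to bend each partner into shape? Unless something else is named, barriers are counted from the separated molecules and given in electronic energy, in the gas phase, at ωB97M-V/def2-TZVP//B3LYP-D3(BJ)/def2-SVP. For the bending, the electronic distortion energy of partner B at B3LYP-D3(BJ)/def2-SVP in the gas phase, 11.3 kcal/mol, is smaller than that of partner A, 14.1 kcal/mol. The contact between the partners brings an electronic interaction energy of -20.4 kcal/mol between the two distorted partners at the transition state at B3LYP-D3(BJ)/def2-SVP in the gas phase.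

How high is the barrier, then? The calculation arrives at an 11.5 kcal/mol barrier at ωB97M-V/def2-TZVP//B3LYP-D3(BJ)/def2-SVP in the gas phase, in electronic energy, above the separated molecules. The blind forecast of 14.0 kcal/mol for the barrier in electronic energy above the separated molecules at ωB97M-V/def2-TZVP//B3LYP-D3(BJ)/def2-SVP in the gas phase lies 2.5 kcal/mol over the calculated value.

Where does the step end? The product is `C[C@]1(C(F)(F)F)CCN(C2CC2)O1`, with a reaction energy of -37.5 kcal/mol at ωB97M-V/def2-TZVP//B3LYP-D3(BJ)/def2-SVP in the gas phase, in electronic energy, between the separate, relaxed molecules of the two sides.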